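The bonds to be made and broken can be read from the labelled drawing of the step, `C[C:4]([C-:5](C#N)[N+:2](c1cccc(C(F)(F)F)c1)=[CH2:3])=[O:9]>>C[C:4]1=[C:5](C#N)[N:2](c2cccc(C(F)(F)F)c2)[CH2:3][O:9]1`. As drawn, from left to right, this step is a ring closure of an acyl azomethine ylide to a 4-oxazoline.

One molecule stands on each side, and the two are isomers. The molecule on the left is an open chain that carries two formal charges: N2 bears the plus charge and C5 the minus charge. C3 is a methylene end, attached to N2 by a double bond. C4 is the carbonyl carbon of an acetyl group, and O9 is its oxygen.

C3-O9 is the one new sigma bond, formed between the methylene carbon and the carbonyl oxygen. No sigma bond is lost as drawn; the changes elsewhere are changes of bond order. N2-C3 drops to a single bond. C4-O9 drops to a single bond as well. C5-C4, drawn single on the left, rises to a double bond.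

The molecule on the right is neutral, with no formal charge on any atom, and it contains a five-membered ring of one nitrogen, one oxygen and three carbons. At the reacting atoms, the substituents are these: C5 bears a cyano group, C4 bears a methyl group, and C3 bears two hydrogens. N2 bears a phenyl ring with a trifluoromethyl group meta to the nitrogen.

Both reaction energies are taken between the reactant and the product, each at its lowest located minimum, the reactant side's energy being taken off the product side's; throughout this class one molecule becomes another; geometries, harmonic frequencies and energies are all computed at B3LYP-D3(BJ)/def2-SVP in the gas phase; for the free energies every species is an ideal gas at 1 atm and 298.15 K; the entropy term is minus the temperature times the change of entropy, product side less reactant side, a plus sign for entropy lost. The correction of this step is +1.7 kcal/mol: its reaction energy is -10.0 kcal/mol in electronic energy and -8.3 kcal/mol in free energy. As many molecules come out as went in, so free motion is neither won nor lost to speak of: the entropy term alone comes to +0.5 kcal/mol; zero-point energy and thermal enthalpy account for the other +1.2 kcal/mol of the correction. Class aside, over 17,607 computed steps in which one molecule becomes another, none larger than 26 non-hydrogen atoms, the median of the corrections is +0.1 kcal/mol and four in five fall between -1.6 kcal/mol and +3.1 kcal/mol; for any such step of a class not counted here the rule by the count of molecules lets the electronic reaction energy stand as the estimate; margin 3.0 kcal/mol. The 55 steps counted for this class have their median correction at +1.3 kcal/mol, and four in five of the corrections lie between +0.8 kcal/mol and +1.8 kcal/mol; this step lies inside that range. With the class known, add 1.3 kcal/mol to a further step's electronic reaction energy to get the one in free energy, with a margin of 0.5 kcal/mol (that range's widest reach from the median: at least four in five of the counted corrections are inside that margin); it is the correction's spread that the margin measures: how accurate the reaction energy is at this level is another matter. Worked on this step, the rule by the count of molecules keeps -10.0 kcal/mol; the calculation has -8.3 kcal/mol; the two lie 1.7 kcal/mol apart, inside the count's margin of 3.0 kcal/mol. By the class's rule the estimate is -10.0 kcal/mol plus 1.3 kcal/mol, or -8.7 kcal/mol: a gap of 0.4 kcal/mol to the computed -8.3 kcal/mol, inside that rule's margin of 0.5 kcal/mol; the nearer estimate is the class's.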